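`O=[C:3]1[CH2:4][C@@:5](c2ccncc2)(C(F)(F)F)[O:8]1`

Two bonds are the ones to find, C4-C3 and C5-O8, and here is the step that holds them: `O=[C:3]1[CH2:4][C@@:5](c2ccncc2)(C(F)(F)F)[O:8]1>>O=[C:3]=[O:8].FC(F)(F)[C:5](c1ccncc1)=[CH2:4]`. The step drawn here, read from left to right, is a loss of carbon dioxide from a beta-lactone ([2+2] cycloreversion to an alkene).

What do you have on the left? The reactant `O=[C:3]1[CH2:4][C@@:5](c2ccncc2)(C(F)(F)F)[O:8]1` is one molecule with a ring of four atoms. Walk round that ring and you meet the carbonyl carbon C3, the methylene carbon C4, the quaternary carbon C5 and the ring oxygen O8, which closes back onto C3. C5 carries a trifluoromethyl group and a pyridyl group, the latter attached through the ring carbon opposite the pyridine nitrogen, and C5 is a stereocentre as drawn.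

And on the right? You find two molecules, carbon dioxide `O=[C:3]=[O:8]` and the alkene `[CH2:4]=[C:5](c1ccncc1)C(F)(F)F`, and the alkene has lost that stereocentre. Now look at what breaks: C4-C3 breaks, and C5-O8 breaks. Do those two bonds share an atom? They do not, so the ring comes apart into two fragments of two ring atoms each.

What is new on the product side? Each fragment keeps the one ring bond it had, and that bond changes. O8-C3 rises to a double bond, and C3 ends up in carbon dioxide between O8 and its carbonyl oxygen. C4-C5 rises to a double bond, with C4 as the methylene end of the alkene and C5 as the end that bears both substituents.

A reaction energy here is the product side's energy less the reactant side's, taken between the separate, relaxed molecules of the two sides; the class is one in which one molecule becomes two; a single level serves throughout, B3LYP-D3(BJ)/def2-SVP in the gas phase, for geometries and harmonic frequencies too. This step's reaction energy: -10.7 kcal/mol in electronic energy, -12.9 kcal/mol with zero-point energy; the correction is -2.2 kcal/mol. Zero-point energy is what vibrations hold even at absolute zero; where one molecule splits, some of its vibrations turn into translation and rotation of the two parts, which takes from the product side's zero-point energy. Across all classes, over 8,144 computed steps in which one molecule becomes two (none larger than 24 non-hydrogen atoms), the corrections centre on a median of -3.8 kcal/mol, with four in five between -5.0 kcal/mol and -2.4 kcal/mol; without a class to go by, the estimate is the electronic reaction energy less 3.8 kcal/mol, give or take 1.4 kcal/mol. For the 172 steps counted in this class alone the correction has a median of -2.6 kcal/mol and spans -3.2 kcal/mol to -2.3 kcal/mol in four cases of five; this step lies over that range. Knowing the class sharpens the estimate: take 2.6 kcal/mol off the electronic reaction energy of a further step to reach the one with zero-point energy, margin 0.6 kcal/mol, that range's farthest reach from its median; neither margin says how accurate a reaction energy is at this level: each measures the spread of the correction. On this step, by the count of molecules alone, -10.7 kcal/mol less 3.8 kcal/mol gives -14.5 kcal/mol, 1.6 kcal/mol from the computed -12.9 kcal/mol: outside the count's margin of 1.4 kcal/mol. With the class known, -10.7 kcal/mol less 2.6 kcal/mol comes to -13.3 kcal/mol, which leaves 0.4 kcal/mol to the computed -12.9 kcal/mol, inside the class's margin of 0.6 kcal/mol; on this step the class's rule is the closer of the two; a step beyond the end of the class's range that lies nearer the median can still lie inside the class's margin, which is that range's longer side.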